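`CO[C@@H:5]1[C:8](=O)[CH:7]=[C:4]1O[Si](C)(C)C>>CO/[CH:5]=[C:4](/O[Si](C)(C)C)[CH:7]=[C:8]=O`

`CO[C@H:5]1[C:8](=O)[CH:7]=[C:4]1[N+](=O)[O-]>>CO/[CH:5]=[C:4](/[N+](=O)[O-])[CH:7]=[C:8]=O`

The two reactions drawn here belong to one class: read from left to right, each is an electrocyclic ring opening of a cyclobutenone to a vinylketene.

The group on C4 is the one change between the two structures: the trimethylsiloxy member carries a trimethylsiloxy group there, bound through oxygen, and the nitro member carries a nitro group, bound through nitrogen. Each reactant is built on a four-membered carbon ring with a ketone carbonyl and one ring double bond. Around the ring of both members, C8 is the carbonyl carbon, C7 is a methine carbon, C4 holds the varied group, and C5 holds a methoxy group and a hydrogen. C4 and C7 share the ring double bond. In both reactions C8-C5 breaks, and this opens the ring. C7-C4 drops to a single bond, C4-C5 rises to a double bond, and C8-C7 rises to a double bond. The varied group stands on C4, an atom bonded directly to C5, which is one end of the breaking bond. Each product is an open-chain vinylketene in which the ketene unit of C7 and C8 with its oxygen hangs on C4, and the methoxy group stays on C5.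

Electronic energy and the gas phase hold for every barrier here; no lower barrier is named where the two lie within 1.0 kcal/mol; the energies at both levels rest on the geometries optimised at B3LYP-D3(BJ)/def2-SVP; both members' barriers are counted from the reactant at its lowest located minimum. The barriers at B3LYP/def2-SVP are 35.8 kcal/mol for the trimethylsiloxy member and 27.4 kcal/mol for the nitro member, a gap of 8.4 kcal/mol with the nitro member as the lower. At B3LYP-D3(BJ)/def2-SVP the barrier is 35.2 kcal/mol for the trimethylsiloxy member and 26.3 kcal/mol for the nitro member: the nitro member has the lower one, by 8.9 kcal/mol. Between B3LYP/def2-SVP and B3LYP-D3(BJ)/def2-SVP the two barriers move by -0.6 kcal/mol (the trimethylsiloxy member) and -1.1 kcal/mol (the nitro member); taken as the nitro member's barrier less the trimethylsiloxy member's, the gap is -8.4 kcal/mol at B3LYP/def2-SVP and -8.9 kcal/mol at B3LYP-D3(BJ)/def2-SVP, a move of 0.5 kcal/mol. For the 350 pairs counted in this class, which 307 reactions make up, by size, the median move is 0.6 kcal/mol for a barrier and 0.3 kcal/mol for a gap, and eight gaps of ten move by 0.7 kcal/mol or less; counted over the 221 pairs whose gap is called at B3LYP/def2-SVP: the same order at B3LYP-D3(BJ)/def2-SVP in 211, the other order in none, too close to call in 10; the count holds this pair too. Where a further pair of the class comes in, the estimate of the gap at B3LYP-D3(BJ)/def2-SVP is the gap at B3LYP/def2-SVP, to within 0.7 kcal/mol in eight cases of ten; against a gap's 0.3 kcal/mol, a barrier's own median move is 0.6 kcal/mol: twice as much or more; none of these numbers says how accurate either level is. For this pair the gap's move is 0.5 kcal/mol: within the 0.7 kcal/mol of eight in ten; the nitro member has the lower barrier at B3LYP/def2-SVP and at B3LYP-D3(BJ)/def2-SVP alike: the order holds.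

How often such an estimate holds was counted on some computed cases of the class; for further cases it may hold less often.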